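The question is how the step `C/[N:1]=[CH:8]/[O:4][c:9]1ccc(-c2ccc(F)cc2)cn1>>C[N:1]([CH:8]=[O:4])[c:9]1ccc(-c2ccc(F)cc2)cn1` runs from the reactant end of its path to the product end, and how high its barrier stands.

N1 carries a methyl group and a double bond to C8. C8 bears one hydrogen and O4, and O4 leads on to C9. C9 is a carbon of a pyridine ring, right next to the ring nitrogen, and the ring carbon opposite C9 bears a fluorophenyl group. C9-N1 forms and C9-O4 breaks, so the pyridine ring passes from O4 to N1. O4-C8 rises to a double bond and C8-N1 drops to a single bond. As drawn, from left to right, this step is a Chapman rearrangement.

The forecaster reasoned that the lone pair of N1 would attack C9 while O4 would depart from the same carbon. Charge building at C9 should flow into the ring nitrogen, and that should ease the attack. The forecaster argued that N1 and O4 would both have to stay close to C9 at a high geometric price. The forecaster judged that this price would weigh more than the ring nitrogen's help in fixing the barrier. It reasoned that C9-N1 would change before C9-O4, with C9 taking on some tetrahedral character on the way. It concluded that the path would run in two stages through one transition state. The forecaster expected that transition state to be central, since N1 and O4 would both be held close to C9.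

Now to the calculation. What follows is electronic energy at B3LYP-D3(BJ)/def2-SVP in the gas phase, with each barrier counted from the minimum at the reactant end of the path, wherever nothing else is named. The bond orders are of Wiberg's kind, in the IAO basis.

Where does the transition state lie? The transition state lies at 35% of the stretch of the path in which the bonds change. As to its place in terms of the bonds, the blind forecast that the transition state would be central holds: at the transition state the two forming and breaking bonds stand, on average, at 44% of their change in bond order; under 40% counts as early and over 60% as late, so it is central; the per cent of the stretch measures something else, the place on the way.

The calculation puts the climb at a barrier of 40.2 kcal/mol in electronic energy above the minimum at the reactant end of the path at ωB97M-V/def2-TZVP//B3LYP-D3(BJ)/def2-SVP in the gas phase. The geometry's own level gives a barrier of 38.6 kcal/mol in electronic energy above the minimum at the reactant end of the path at B3LYP-D3(BJ)/def2-SVP in the gas phase. The blind forecast of 31.0 kcal/mol for the barrier in electronic energy above the minimum at the reactant end of the path at B3LYP-D3(BJ)/def2-SVP in the gas phase came out 7.6 kcal/mol too low.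

Do C9-N1 and C9-O4 change together or one after the other? The blind forecast that C9-N1 would change before C9-O4 along the path does not hold: along the path C9-N1 and C9-O4 change together. C9-N1 is half changed at 37% of the stretch of the path in which the bonds change, and C9-O4 is half changed at 38% of that stretch. On the shape of the path, the blind forecast that the path would run in two stages does not hold: the path has a single stage.

Along C9-N1 and C9-O4 the path goes on, and at 51% of the stretch of the path in which the bonds change, the electronic energy at B3LYP-D3(BJ)/def2-SVP in the gas phase is 29.3 kcal/mol above the minimum at the reactant end of the path, with C9-N1 at 1.67 Å (bond order 0.75), C9-O4 at 1.92 Å (0.26). Then, for the same two bonds, at 97% of that stretch the energy is -11.4 kcal/mol, with C9-N1 at 1.43 Å (bond order 0.96), C9-O4 at 2.53 Å (0.01).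

From the point at 97% of that stretch the energy has 13.7 kcal/mol yet to fall to the minimum at the product end of the path. The step ends with a reaction energy that comes to -25.1 kcal/mol in electronic energy between the minima at the two ends of the path at B3LYP-D3(BJ)/def2-SVP in the gas phase.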